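A: Begin with what the forecaster could see, and what not. It had the two drawn structures, the bonds that change, and the level and medium; it had no number from the calculation.

B: What do the drawings show?

A: The reactant is `C[C@H]1[CH-:9][C@H:8]1[C+:7]=[NH:6]`. A three-membered carbon ring carries a methyl group. C9 in that ring has a formal negative charge. The neighbouring ring carbon C8 bears C7, which has a formal positive charge and is drawn with a double bond to N6. H6 sits on N6. The product is `C[C@H]1[CH2:9][C@H:8]1[C:7]#[N:6]`, drawn without formal charges and with a cyano group.

B: Which bonds change?

A: N6-H6 breaks and C9-H6 forms. The reacting atoms H6, N6, C7, C8 and C9 make a ring of five atoms at the saddle point.

B: How did the forecaster reason toward a barrier?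

A: The forecaster judged the nitrogen end to be very acidic and the carbanion to be strongly basic. It reasoned that a proton moved from a strong acid to a strong base, with energy released, should need little activation. The forecaster thought the main cost would be geometric, since closing the five-atom ring should force C7 to bend.

B: And the look of the transition state?

A: The forecaster expected an early one. N6-H6 should then be only slightly stretched, and C9-H6 should still be long.

B: Then the geometry. What does the calculation give?

A: For the bond that breaks, the calculation gives an N6-H6 distance of 1.01 Å in the reactant as the data set optimised it. At the saddle point it gives N6-H6 at 1.36 Å and C9-H6 at 1.61 Å at the transition state. The bond that forms shows a C9-H6 distance of 1.08 Å in the product as the data set optimised it.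

B: Lengths are one gauge. What about bond orders?

A: A word on what they mean here: the bond orders are of Wiberg's kind, in the IAO basis and the charges are IAO charges, at B3LYP-D3(BJ)/def2-SVP on the data set's geometries. The calculation gives N6-H6 with a bond order of 0.42 at the transition state and C9-H6 with a bond order of 0.48. On the share of each: N6-H6 stands at 51% of its change in bond order, and C9-H6 stands at 49% of its change in bond order. On the pair: the two forming and breaking bonds have made 50% of their change in bond order on average.

B: And the two bonds beside them?

A: The calculation gives C7-N6 with a bond order of 2.37 and C8-C7 with a bond order of 1.21.

B: Do the charges look like the drawn ones?

A: In the reactant the calculation gives C9 with a charge of -0.40 e in the reactant as the data set optimised it and H6 with a charge of 0.29 e. At the saddle point it gives C9 with a charge of -0.32 e at the transition state and H6 with a charge of 0.21 e.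

B: Now the energies. Under which convention?

A: For all that comes next, the level is ωB97X-D3/def2-TZVP in the gas phase and the energies are given in enthalpy, unless something else is named; a barrier is counted from the reactant as the data set optimised it. The energies at ωB97X-D3/def2-TZVP are those of the data set of Grambow, Pattanaik and Green; the set checked that the motion of the imaginary mode fits the bonds that change and reports no path followed down from the saddle point; bond orders, charges and any energy named at B3LYP-D3(BJ)/def2-SVP are ours, on the data set's geometries. The data set lists this step in the opposite direction: the side told here as the reactant is the one that it lists as the product, and the barrier told here is counted from the data set's own energies of the saddle point and of that side.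

B: How high is the barrier?

A: The calculation gives a 46.2 kcal/mol barrier in enthalpy at ωB97X-D3/def2-TZVP in the gas phase (above the reactant as the data set optimised it).

B: And between the two sides?

A: It gives a -83.6 kcal/mol reaction energy in enthalpy at ωB97X-D3/def2-TZVP in the gas phase (between the two sides as the data set optimised them). For the way back the calculation gives a reverse barrier in enthalpy at ωB97X-D3/def2-TZVP in the gas phase (above the product as the data set optimised it) that comes to 129.8 kcal/mol.

B: Then item by item. The barrier?

A: On the barrier: the blind forecast of 8.0 kcal/mol for the barrier in enthalpy at ωB97X-D3/def2-TZVP in the gas phase (above the reactant as the data set optimised it) came out 38.2 kcal/mol too low.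

B: The position of the transition state?

A: On its position: the blind forecast that the transition state would be early does not hold: this is a central transition state.

B: The two lengths?

A: On the breaking bond: the blind forecast of 1.15 Å for N6-H6 at the transition state came out 0.21 Å too short. On the forming bond: the forecast of 1.55 Å for C9-H6 came out 0.06 Å too short, which counts as a hit.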